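Read the drawing first: `Br[C:10](=[CH:5]/[CH:2]=[CH2:3])/[CH:6]=[CH:8]\[CH3:1]>>Br[C:10](/[CH:5]=[CH:2]\[CH3:3])=[CH:6]/[CH:8]=[CH2:1]`. Strip the labels and both sides read `C=C/C=C(Br)\C=C/C`. H1 sits on C1, the methyl carbon at one end of the chain, and C1 is joined to C8. The receiving carbon C3 is the methylene end at the other terminus, joined to C2. Bromine sits on C10, the middle carbon of the chain, bonded to neither reacting carbon.

The step drawn here, read from left to right, is a [1,7]-sigmatropic hydrogen shift.

So H1-C1 breaks and H1-C3 forms. Along the chain, C1-C8 rises to a double bond and C8-C6 drops to a single bond. C6-C10 rises to a double bond and C10-C5 drops to a single bond. C5-C2 rises to a double bond and C2-C3 drops to a single bond.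

The forecaster reasoned that the constitution would stay the same across the arrow. It expected the reaction energy to be close to zero and the product to lie very slightly above the reactant. The forecaster thought that altered cis and trans relationships along the chain would be the only source of a difference, but it was mistaken in taking them to be altered: both sides are the same stereoisomer. For the barrier, the forecaster expected the chain to coil into a helix at the saddle point. It expected the lowest reactant minimum to be an extended conformer and reasoned that this would build a conformational cost into the barrier. The forecaster reasoned that the bond to C1 would be largely broken while the new bond to C3 was still forming. The delocalized array should only partly compensate. The bromine on C10 was thought to be too distant from both reacting carbons to matter much.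

How high is the climb? The level is ωB97M-V/def2-TZVP//B3LYP-D3(BJ)/def2-SVP in the gas phase and the energies are given in electronic energy, unless something else is named; a barrier is counted from the reactant at its lowest located minimum. The calculation gives a 28.1 kcal/mol barrier in electronic energy above the reactant at its lowest located minimum at ωB97M-V/def2-TZVP//B3LYP-D3(BJ)/def2-SVP in the gas phase. On the climb itself, the blind forecast of 25.0 kcal/mol for the barrier in electronic energy above the reactant at its lowest located minimum at ωB97M-V/def2-TZVP//B3LYP-D3(BJ)/def2-SVP in the gas phase came out 3.1 kcal/mol too low.

The path also has a starting point of its own. The same saddle point then carries a 23.8 kcal/mol barrier in electronic energy above the minimum at the reactant end of the path at ωB97M-V/def2-TZVP//B3LYP-D3(BJ)/def2-SVP in the gas phase.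

Next, the functionals on fixed geometries. Keeping the structures of the saddle point and of the minima on both sides as B3LYP-D3(BJ)/def2-SVP gave them, the barrier in electronic energy above the reactant at its lowest located minimum in the gas phase is 20.7 kcal/mol at B3LYP-D3(BJ)/def2-SVP, 25.5 kcal/mol at M06-2X/6-31G(d), 26.5 kcal/mol at M06-2X/def2-TZVP, 19.2 kcal/mol at PBE0-D3(BJ)/def2-SVP and 28.1 kcal/mol at ωB97M-V/def2-TZVP. Three shifts against the geometry's own level go in my notes. In electronic energy in the gas phase, the change from B3LYP-D3(BJ)/def2-SVP to M06-2X/6-31G(d)//B3LYP-D3(BJ)/def2-SVP raises the barrier, counted from the reactant at its lowest located minimum, by 4.8 kcal/mol. Next to it goes the second entry: in electronic energy in the gas phase, the change from B3LYP-D3(BJ)/def2-SVP to M06-2X/def2-TZVP//B3LYP-D3(BJ)/def2-SVP raises the barrier, counted from the reactant at its lowest located minimum, by 5.8 kcal/mol. The third entry completes them: in electronic energy in the gas phase, the change from B3LYP-D3(BJ)/def2-SVP to PBE0-D3(BJ)/def2-SVP//B3LYP-D3(BJ)/def2-SVP lowers the barrier, counted from the reactant at its lowest located minimum, by 1.5 kcal/mol.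

One more set of shifts closes the barrier part. Going from the gas phase to a conductor-like polarizable continuum model of toluene at B3LYP-D3(BJ)/def2-SVP, in electronic energy, moves the barrier, counted from the reactant at its lowest located minimum, by 0.0 kcal/mol, which counts as about the same. With the other model of the same solvent, going from the gas phase to the SMD (solvation model based on density) continuum model of toluene at B3LYP-D3(BJ)/def2-SVP, in electronic energy, moves the barrier, counted from the reactant at its lowest located minimum, by 0.2 kcal/mol, which counts as about the same. Moving to the second solvent, going from the gas phase to a conductor-like polarizable continuum model of acetonitrile at B3LYP-D3(BJ)/def2-SVP, in electronic energy, moves the barrier, counted from the reactant at its lowest located minimum, by 0.1 kcal/mol, which counts as about the same. Its other model completes the set: going from the gas phase to the SMD (solvation model based on density) continuum model of acetonitrile at B3LYP-D3(BJ)/def2-SVP, in electronic energy, moves the barrier, counted from the reactant at its lowest located minimum, by 0.3 kcal/mol, which counts as about the same.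

Now where the step leads. The path ends at a reaction energy in electronic energy between the minima at the two ends of the path at ωB97M-V/def2-TZVP//B3LYP-D3(BJ)/def2-SVP in the gas phase that comes to 0.0 kcal/mol. The geometry's own level has a reaction energy in electronic energy between the minima at the two ends of the path at B3LYP-D3(BJ)/def2-SVP in the gas phase that comes to 0.0 kcal/mol. The other count gives a reaction energy in electronic energy between the separate, relaxed molecules of the two sides at ωB97M-V/def2-TZVP//B3LYP-D3(BJ)/def2-SVP in the gas phase that comes to 0.0 kcal/mol. The blind forecast of 1.0 kcal/mol for the reaction energy in electronic energy between the separate, relaxed molecules of the two sides at ωB97M-V/def2-TZVP//B3LYP-D3(BJ)/def2-SVP in the gas phase came out 1.0 kcal/mol too high, which counts as a hit.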